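Notes to self on the aziridine hydrogen shift. The forecaster's first thought on seeing `C[C@H:2]1[NH:9][C@H]1C#N` next to `C[C-]1[NH2+][C@H]1C#N` would have been that this should be an expensive way to move one hydrogen.

What the drawing shows, before any reasoning. The ring has three atoms, two carbons and the nitrogen N9. C2 carries a methyl group and the hydrogen H2. The other ring carbon carries the cyano group. In the step, written out as `C[C@@H:2]1[C@H](C#N)[NH:9]1>>C[C-:2]1[C@H](C#N)[NH2+:9]1`, C2-H2 breaks and N9-H2 forms. C2 and N9 are bonded to each other throughout, so the reacting atoms C2, H2 and N9 close a ring of three atoms at the transition state. The product is drawn with a formal negative charge on C2 and a formal positive charge on N9, on directly bonded atoms.

Now the forecast. The forecaster reasoned that H2 would have to pass between two atoms that are already bonded. It expected the bond from C2 to H2 to stretch and bend toward the nitrogen before N9 could take hold of the hydrogen. The forecaster argued that the methyl group on C2 should make a negative charge there costly, and it thought that the cyano group on the other carbon could not take up that charge directly. The forecaster held that the ring nitrogen would accept a proton reluctantly. With nothing around the molecule to ease the separated charges, the product was expected to lie high above the reactant. The forecaster concluded that the transition state should therefore look like the product. It pictured the old bond to carbon as stretched well past its normal length, and it expected the new bond to nitrogen to be close to its final length. For the barrier, the forecaster reasoned that the cost of the three-centre migration should come on top of the cost of reaching the product.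

On to the calculation, geometry before energy. The starting structure has C2-H2 measuring 1.10 Å at the reactant end of the path, and the finished product has N9-H2 measuring 1.02 Å at the product end of the path. Between them, the saddle point shows 1.19 Å for N9-H2 and 1.38 Å for C2-H2 at the transition state. The calculation gives it a single imaginary frequency of 1248i cm-1. Within that mode, C2-H2 makes up 55% of the stretching of the two forming and breaking bonds in the imaginary mode, and N9-H2 makes up 45% of the stretching of the two forming and breaking bonds in the imaginary mode.

A convention to note for the electronic side: the bond orders are of Wiberg's kind, in the IAO basis and the charges are IAO charges. The calculation gives a C2-H2 bond order of 0.39 at the transition state and an N9-H2 bond order of 0.51. As a measure of progress, the two forming and breaking bonds have made 57% of their change in bond order on average. The calculation also gives a synchronicity of 0.98 at the transition state, and along the path the bonds change in one stage.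

Where does the charge go? For the carbon the calculation gives a charge of 0.01 e on C2 at the reactant end of the path and then a charge of -0.17 e on C2 at the transition state. The moving hydrogen has a charge of 0.14 e on H2 at the reactant end of the path and then a charge of 0.27 e on H2 at the transition state. The nitrogen has a charge of -0.39 e on N9 at the reactant end of the path and then a charge of -0.41 e on N9 at the transition state.

Energies next, and their convention: the level is B3LYP-D3(BJ)/def2-SVP in the gas phase and the energies are given in electronic energy, unless something else is named; a barrier is counted from the minimum at the reactant end of the path. The calculation gives a reaction energy of 54.8 kcal/mol in electronic energy between the minima at the two ends of the path at B3LYP-D3(BJ)/def2-SVP in the gas phase. For the climb itself it gives a barrier of 69.7 kcal/mol in electronic energy above the minimum at the reactant end of the path at B3LYP-D3(BJ)/def2-SVP in the gas phase.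

Verdicts, item by item, for my own calibration. On the breaking bond, the blind forecast of 1.42 Å for C2-H2 at the transition state came out 0.04 Å too long, which counts as a hit. On the forming bond, the forecast of 1.32 Å for N9-H2 came out 0.13 Å too long, which counts as a hit. On the look of the saddle point, the blind forecast that the transition state would be late does not hold: this is a central transition state. On the height, the blind forecast of 65.0 kcal/mol for the barrier in electronic energy above the minimum at the reactant end of the path at B3LYP-D3(BJ)/def2-SVP in the gas phase came out 4.7 kcal/mol too low.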